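`Cl/[CH:3]=[CH:1]/[CH:7]=[CH2:4].C[N:8]=[O:5]`

Groups, straight off the drawing: the chlorine sits on C3, at one end of the diene `Cl/[CH:3]=[CH:1]/[CH:7]=[CH2:4]`. C3 also carries one hydrogen. The chain runs C3, C1, C7, C4, and the labels need care here, as C1 is the neighbour of C3 and C7 is the neighbour of C4. C1 and C7, the two inner carbons, carry one hydrogen each, and C4 at the other end is a methylene end with two hydrogens. The drawing has double bonds at C3-C1 and C7-C4, joined through the single bond C1-C7.

The partner is nitrosomethane, `C[N:8]=[O:5]`. A methyl group sits on N8, and N8 is double-bonded to O5. O5 is terminal and carries no group at all.

What happens at these atoms: C3-N8 forms at the chlorine-bearing end of the diene, and C4-O5 forms at the methylene end. C3-C1 drops to a single bond, C7-C4 drops to a single bond, C1-C7 rises to a double bond, and N8-O5 drops to a single bond. All of this belongs to one drawn step, and at its transition state the reacting atoms form a ring of six atoms, on the exo approach.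

The product is `C[N:8]1[C@H:3](Cl)[CH:1]=[CH:7][CH2:4][O:5]1`, a six-membered ring with nitrogen and oxygen as neighbours. Going round it: N8, C3, C1, C7, C4, O5, and back to N8. The methyl group stays on N8, which is now a ring nitrogen. The chlorine stays on C3, which now has N8 as a neighbour and is a stereocentre, drawn with one definite configuration. The ring's one double bond lies between C1 and C7, straight across the ring from N8-O5. C4 remains a methylene, now joined to O5.

54 reactions that we have computed ourselves make up a card of this reaction's class: each, as drawn, a hetero-Diels-Alder reaction of a diene with a heterodienophile, each with a path that joins its two ends; all of them are computed here along the path that takes the exo approach, form pairings other than those of a cyclopentadiene, a furan, butadiene or a 1-substituted open-chain diene with an aliphatic aldehyde, and have 7 to 10 non-hydrogen atoms in all. A barrier counts from the separated molecules; all energies are electronic, at ωB97M-V/def2-TZVP//B3LYP-D3(BJ)/def2-SVP in the gas phase. The card's median barrier is 22.3 kcal/mol, and eight of ten of its barriers lie between 19.9 kcal/mol and 29.4 kcal/mol. Tried on its own members, each left out in turn, the median of the others misses the calculated barrier by 2.8 kcal/mol on the mean; 52% of these estimates lie within two kcal/mol. Made without this reaction, the estimate is 22.3 kcal/mol. The calculation gives a barrier of 22.0 kcal/mol. Against the card's middle eight tenths this barrier lies inside the span. At 0.3 kcal/mol too high, the estimate's miss is smaller than the card's mean error of 2.8 kcal/mol. At the saddle point, C3-N8: between 1.74 Å and 2.08 Å in eight of ten of the card's reactions, 1.95 Å by the card's estimate, 1.95 Å in the calculation; C4-O5: between 2.00 Å and 2.30 Å in eight of ten of the card's reactions, 2.19 Å by the card's estimate, 2.18 Å in the calculation. By how far its bonds have changed, this is an early transition state.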